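How high is the barrier for the step `CO[C:2]1=[C:5](c2ccccn2)[CH2:3][O:8][C:1](=O)[CH2:4]1>>CO[C:2]([C:5](c1ccccn1)=[CH2:3])=[CH2:4].O=[C:1]=[O:8]`, and what does its transition state look like?

The forecaster reasoned that the cost would lie almost entirely in breaking the two single bonds C3-O8 and C4-C1. The drawing shows a six-membered ring of C1, C4, C2, C5, C3 and O8, with the methoxy group on C2, the pyridyl group on C5 and a carbonyl group at C1. Both C4-C1 and C3-O8 break, and carbon dioxide leaves. C4-C2, C5-C3 and O8-C1 each rise to a double bond, and C2-C5 drops to a single bond. As drawn, from left to right, this step is a retro-hetero-Diels-Alder loss of carbon dioxide from a 3,6-dihydro-2-pyranone to a diene.

The forecaster argued that the only repayment would come from the developing double bonds and the stability of carbon dioxide. It expected the diene to twist somewhat, and it expected conjugation to repay little. The forecaster judged C3-O8 to be the weaker and more polar of the two bonds. It reasoned that stretching this bond would build an allylic cation over C3, C5 and C2, and that O8 would become carboxylate-like. The methoxy lone pair should stabilise that cation, and the forecaster mistakenly thought that the pyridyl group should also delocalise its positive charge, which a group on C5, the middle carbon of the allyl unit, cannot do. In the forecaster's view, this help should ease the barrier, but the intrinsic cost of breaking two single bonds should remain. C4-C1 would have no comparable assistance. The forecaster expected C3-O8 to be clearly the more advanced bond, and it expected C4-C1 to stay at a shorter separation. The forecaster concluded that the transition state would be central overall, because one bond should be far along and the other only partly broken.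

Unless something else is named, an energy here is an electronic energy at ωB97M-V/def2-TZVP on geometries from B3LYP-D3(BJ)/def2-SVP in the gas phase, and a barrier is counted from the minimum at the reactant end of the path. The calculation gives a 36.1 kcal/mol barrier in electronic energy above the minimum at the reactant end of the path at ωB97M-V/def2-TZVP//B3LYP-D3(BJ)/def2-SVP in the gas phase. The blind forecast of 38.0 kcal/mol for the barrier in electronic energy above the minimum at the reactant end of the path at ωB97M-V/def2-TZVP//B3LYP-D3(BJ)/def2-SVP in the gas phase came out 1.9 kcal/mol too high, which counts as a hit. For the step as a whole, the computed result is a reaction energy of -2.4 kcal/mol in electronic energy between the minima at the two ends of the path at ωB97M-V/def2-TZVP//B3LYP-D3(BJ)/def2-SVP in the gas phase.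

Next comes the geometry of the saddle point, which carries a single imaginary frequency of 357i cm-1. On the carbon side of the leaving fragment, the optimised structures have a C4-C1 distance of 1.53 Å at the reactant end of the path and a C4-C1 distance of 1.70 Å at the transition state. The forecast of 1.95 Å for C4-C1 came out 0.25 Å too long. On the oxygen side, the same path has a C3-O8 distance of 1.44 Å at the reactant end of the path and a C3-O8 distance of 2.25 Å at the transition state. The forecast of 2.25 Å for C3-O8 came out exactly right, which counts as a hit.

The remaining question is how far each bond has come. The charges are IAO charges and the bond orders are of Wiberg's kind, in the IAO basis, at B3LYP-D3(BJ)/def2-SVP. Along the path the bonds change in one stage, and along the path C3-O8 changes before C4-C1. In the motion across the saddle point, C4-C1 makes up 33% of the stretching of the two breaking bonds in the imaginary mode, and C3-O8 makes up 67% of the stretching of the two breaking bonds in the imaginary mode. The carbon framework of the diene shows C4-C2 with a bond order of 1.18 at the transition state, C5-C3 with a bond order of 1.50 and C2-C5 with a bond order of 1.26. The leaving fragment has O8-C1 with a bond order of 1.50. The two breaking bonds stand with C4-C1 with a bond order of 0.69 and C3-O8 with a bond order of 0.25. In terms of progress, C4-C1 has covered 27% of the way to its product bond order, and C3-O8 has covered 73% of the way to its product bond order. On average the two breaking bonds stand at 50% of their change in bond order. The blind forecast that the transition state would be central holds: the saddle point is central.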